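The forecaster could see the drawn structures, the bonds that change, the level and the medium, and it could see no number of the calculation: no energy, no length and no charge at any point on the path. The step is drawn as `Fc1ccccc1[C:1]#[N+:7][S-:3].COC(=O)[CH:9]=[CH2:8]>>COC(=O)[C@@H:9]1[S:3][N:7]=[C:1](c2ccccc2F)[CH2:8]1`.

The step drawn here, read from left to right, is a 1,3-dipolar cycloaddition of a nitrile sulfide to an alkene.

Partner A is `Fc1ccccc1[C:1]#[N+:7][S-:3]`, which bears C1, S3 and N7, and partner B is `[CH2:8]=[CH:9]C(=O)OC`, which bears C8 and C9. In partner A, C1 carries the fluorophenyl group and is joined by a triple bond to N7, which bears the formal positive charge. N7 is joined in turn to the terminal sulfur S3, which bears the formal negative charge. In partner B, C9 carries the methyl ester group and is joined by a double bond to C8, the methylene end. As drawn, C1-C8 and S3-C9 form, C8-C9 drops to a single bond, and C1-N7, drawn triple in partner A, is drawn double in the product. The product as drawn holds a five-membered ring.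

The forecaster reasoned that a nitrile sulfide was an energetic, short-lived dipole, so the activation energy should be low and the transition state early. Both forming bonds were expected to remain long relative to their final values at that point. The forecaster argued that the ester group on C9 would make the terminal C8 the more electrophilic alkene carbon. The dipole carbon C1 was expected to add most readily to such a carbon, and the forecaster judged that C1-C8 should be the shorter contact at the transition state. The forecaster reasoned that S3-C9 should stay behind it because sulfur was large and its bonds long. It thought C9 the less electrophilic alkene carbon as well.

Now to the calculation. In the computed reaction, the path runs in one stage, and the saddle point carries a single imaginary frequency of 311i cm-1. Which bond carries that mode? Of the stretching of the two forming bonds in the imaginary mode, C1-C8 makes up 77%.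

Start with the carbon-carbon contact: the optimised structure has a C1-C8 distance of 2.24 Å at the transition state. The forecast of 2.20 Å for C1-C8 is 0.04 Å shorter than the calculated value and counts as a hit. For scale, the path ends with a C1-C8 distance of 1.53 Å at the product end of the path.

The sulfur-carbon contact comes next, with an S3-C9 distance of 2.78 Å at the transition state. The forecast of 2.60 Å for S3-C9 is 0.18 Å shorter than the calculated value. Its counterpart in the finished ring is an S3-C9 distance of 1.88 Å at the product end of the path.

Distances are one measure and bonding is another, and by bond order is meant the Wiberg bond order in the IAO basis, by charge the IAO charge, at B3LYP-D3(BJ)/def2-SVP. The saddle point shows C1-C8 with a bond order of 0.29 at the transition state and S3-C9 with a bond order of 0.21. The two bonds already present in the partners stand at C1-N7 with a bond order of 2.11 and C8-C9 with a bond order of 1.63. On the progress of the forming bonds, C1-C8 has made 29% of its change in bond order, and S3-C9 has made 22% of its change in bond order. The two forming bonds have made 26% of their change in bond order on average. The blind forecast that the transition state would be early holds: this is an early transition state.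

Charge also passes between the partners at this point: partner A has given up 0.09 e of charge at the transition state, and partner B has taken up 0.09 e of charge at the transition state. Atom by atom, the sulfur end starts with -0.10 e on S3 at the reactant end of the path and then stands at 0.08 e on S3 at the transition state. The methylene end starts with -0.23 e on C8 at the reactant end of the path and then stands at -0.28 e on C8 at the transition state. The two remaining ring carbons read the same way, with 0.13 e on C1 at the reactant end of the path and 0.11 e on C1 at the transition state for the dipole carbon, and -0.17 e on C9 at the reactant end of the path and -0.19 e on C9 at the transition state for the carbon bearing the ester group.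

What remains is the energy of the step. Energies are given in electronic energy with zero-point energy at ωB97M-V/def2-TZVP//B3LYP-D3(BJ)/def2-SVP in the gas phase, unless something else is named, and a barrier is counted from the separated molecules. The step as a whole comes out with a -48.8 kcal/mol reaction energy in electronic energy with zero-point energy between the separate, relaxed molecules of the two sides at ωB97M-V/def2-TZVP//B3LYP-D3(BJ)/def2-SVP in the gas phase. For the saddle point itself the calculation gives a barrier in electronic energy with zero-point energy above the separated molecules at ωB97M-V/def2-TZVP//B3LYP-D3(BJ)/def2-SVP in the gas phase that comes to 6.3 kcal/mol. The blind forecast of 11.0 kcal/mol for the barrier in electronic energy with zero-point energy above the separated molecules at ωB97M-V/def2-TZVP//B3LYP-D3(BJ)/def2-SVP in the gas phase lies 4.7 kcal/mol over the calculated value.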